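`C/[N:5]=[C:3](\C(F)(F)F)[O:1][c:7]1ccc(F)cc1>>C[N:5]([C:3](C(F)(F)F)=[O:1])[c:7]1ccc(F)cc1`

`C/[N:5]=[C:3](\C(F)(F)F)[O:1][c:7]1ccc([N+](=O)[O-])cc1>>C[N:5]([C:3](C(F)(F)F)=[O:1])[c:7]1ccc([N+](=O)[O-])cc1`

The two reactions drawn here belong to one class: read from left to right, each is a Chapman rearrangement.

The fluoro member carries a fluorine atom on its benzene ring, and the nitro member carries a nitro group at that same ring position; nothing else in the two structures differs. The ring carbon bearing this group lies opposite C7, with two ring carbons between them on either side of the ring, so the group sits neither on an atom that takes part in the bond changes nor next to one. Each reactant is an aryl imidate. Its central carbon, C3, bears a trifluoromethyl group, a double bond to N5 and a single bond to O1; N5 carries a methyl group, and O1 is joined to the ring at C7. In both reactions the ring passes from oxygen to nitrogen in the same step: C7-O1 breaks and a new bond, C7-N5, forms. The atoms between them change their bonding as well: O1-C3 rises to a double bond, and C3-N5 drops to a single bond. Each product is a tertiary amide: N5 bears the methyl group, the ring and the carbonyl carbon C3, and C3 holds O1 as its carbonyl oxygen beside the trifluoromethyl group.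

Gaps of 1.0 kcal/mol or less are left uncalled; the barriers are given in electronic energy, in the gas phase; no structure is optimised anew for either level: the geometries are those of B3LYP-D3(BJ)/def2-SVP; either member's barrier starts from the reactant at its lowest located minimum.

The fluoro member's barrier stands at 44.7 kcal/mol and the nitro member's at 40.5 kcal/mol at B3LYP-D3(BJ)/def2-SVP, a gap of 4.2 kcal/mol with the nitro member as the lower.

The barriers at B3LYP-D3(BJ)/def2-TZVP are 42.9 kcal/mol for the fluoro member and 39.2 kcal/mol for the nitro member: the nitro member has the lower barrier, by 3.7 kcal/mol.

The barriers move by -1.8 kcal/mol for the fluoro member and by -1.3 kcal/mol for the nitro member between B3LYP-D3(BJ)/def2-SVP and B3LYP-D3(BJ)/def2-TZVP: the gap (the nitro member's barrier less the fluoro member's) goes from -4.2 kcal/mol to -3.7 kcal/mol and so moves by 0.5 kcal/mol.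

Across 178 counted pairs of 132 reactions in this class, the median size of a barrier's move is 0.6 kcal/mol, that of a gap's move 0.3 kcal/mol; 0.7 kcal/mol or less is the move of eight gaps in ten; counted over the 99 pairs whose gap is called at B3LYP-D3(BJ)/def2-SVP: the same order at B3LYP-D3(BJ)/def2-TZVP in 83, the other order in none, too close to call in 16; this pair is among those counted.

Turning to a further pair of the class, the gap at B3LYP-D3(BJ)/def2-SVP carries over to B3LYP-D3(BJ)/def2-TZVP as it is, within 0.7 kcal/mol in eight cases of ten; a single barrier is another matter: its median move, 0.6 kcal/mol, is at least twice the gap's, 0.3 kcal/mol; how true either level is lies outside these numbers.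

With 0.5 kcal/mol, the move of this pair's gap lies within the allowance of 0.7 kcal/mol; the order of the two holds, with the nitro member the lower at B3LYP-D3(BJ)/def2-SVP as at B3LYP-D3(BJ)/def2-TZVP.

How often such an estimate holds was counted on some computed cases of the class; for further cases it may hold less often.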